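`[CH3:7][OH:1].FC[CH:2]=[O:8]>>[CH2:7]=[O:1].FC[CH2:2][OH:8]`

`[CH3:7][OH:1].c1cc(C[CH:2]=[O:8])ccn1>>[CH2:7]=[O:1].c1cc(C[CH2:2][OH:8])ccn1`

Read from left to right, both reactions drawn here are of one class: each is an uncatalysed transfer of two hydrogens from an alcohol to a carbonyl group.

The fluoro member and the 4-pyridyl member share the same alcohol and the same reacting atoms. The alcohol is methanol, with its carbon labelled C7 and its oxygen O1. H7 is the hydrogen on carbon that moves, and H1 is the hydrogen on oxygen that moves. The partner in each reaction is an aldehyde, with C2 as its carbonyl carbon and O8 as its carbonyl oxygen. Two bonds form, H7-C2 and H1-O8, and two bonds break, H7-C7 and O1-H1. C7-O1 rises to a double bond, and C2-O8 drops to a single bond.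

The one group that changes sits on the methylene carbon of the aldehyde, the carbon bonded to C2. The fluoro member has a fluorine atom there. The 4-pyridyl member has a pyridine ring there, joined through the ring carbon opposite the ring nitrogen. This methylene carbon forms and breaks none of the four bonds, and it stands next to C2, a reacting atom. The group itself is attached to this neighbour of C2, and it stays in place throughout. Methanol leaves as formaldehyde in each reaction. The aldehyde leaves as a primary alcohol that still carries its fluorine atom or its pyridine ring.

A barrier means, for both members, the height above the separated molecules; every barrier below is an electronic energy at B3LYP-D3(BJ)/def2-SVP; a gap is called only where it is larger than 1.0 kcal/mol; each structure is the one optimised in the gas phase, and the solvent model is laid on it by a single point.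

In the gas phase the barrier is 19.6 kcal/mol for the fluoro member and 20.9 kcal/mol for the 4-pyridyl member; the gap is 1.3 kcal/mol, and the lower barrier is the fluoro member's.

The barriers in a conductor-like polarizable continuum model of acetonitrile are 21.8 kcal/mol for the fluoro member and 22.8 kcal/mol for the 4-pyridyl member; the gap, 1.0 kcal/mol, is too close to call.

From the gas phase to the conductor-like model of acetonitrile the fluoro member's barrier moves by +2.2 kcal/mol and the 4-pyridyl member's by +1.9 kcal/mol; the gap between the two, counted as the 4-pyridyl member's barrier less the fluoro member's, changes from +1.3 kcal/mol to +1.0 kcal/mol, by 0.3 kcal/mol.

Among 250 counted pairs that 226 reactions of the class form, the median size of a barrier's move is 2.4 kcal/mol, that of a gap's move 0.4 kcal/mol; 0.9 kcal/mol or less holds for eight of ten gaps; of the 136 pairs whose gap is called in the gas phase, the order is kept in the conductor-like model of acetonitrile by 111, turned round by none and too close to call for 25; this pair is one of those counted.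

Should a further pair of this class come up, what the gap is in the gas phase serves as the estimate in the conductor-like model of acetonitrile, and 0.9 kcal/mol is what eight of ten keep within; against a gap's 0.4 kcal/mol, a barrier's own median move is 2.4 kcal/mol: twice as much or more; the 0.9 kcal/mol comes from the spread of the gaps' moves and holds nothing of the error of the continuum model.

Worked on this pair: a move of 0.3 kcal/mol, within the 0.9 kcal/mol that eight of ten keep; the fluoro member has the lower barrier in the gas phase; in the conductor-like model of acetonitrile the two are too close to call.

How often such an estimate holds was counted on some computed cases of the class; for further cases it may hold less often.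

Outside that comparison, on the same geometries, the more reliable ωB97M-V/def2-TZVP gives gas-phase barriers of 29.0 kcal/mol for the fluoro member and 29.6 kcal/mol for the 4-pyridyl member.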